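`[H]/N=[C:2](/[CH:5]=[N:8]\[H])[NH2:7]`

The bonds to make and break, N7-N8 and C2-N7, belong to `[H]/N=[C:2](/[CH:5]=[N:8]\[H])[NH2:7]>>N=[C:2]=[CH:5][NH:8][NH2:7]`. A nitrogen-nitrogen bond forms, a carbon-nitrogen bond breaks, a carbon-carbon single bond becomes a double bond and a carbon-nitrogen double bond becomes a single bond: this step and the other members of its class, steps that start from one molecule, taken from a public data set and computed anew, share this pattern of bonds. Of a structure only the changing bonds, and which of them have an atom in common, decide on membership; 9 non-hydrogen atoms is the largest member's size.

The reactant is an open-chain molecule of two carbons and three nitrogens. C2 bears three substituents: an imine nitrogen with one hydrogen, the amino group N7, and C5. C5 bears one hydrogen and a double bond to N8, and N8 bears one hydrogen. N7 and N8 have no bond in the reactant; the connection between them runs through C2 and C5. In the step, C2-N7 breaks and N7-N8 forms. C2-C5 rises to a double bond and C5-N8 drops to a single bond. At the saddle point the reacting atoms C2, C5, N8 and N7 form a ring of four atoms. The product is a ketenimine: C2 now carries two double bonds, one to the imine nitrogen and one to C5, and no other substituent, while N8 now carries N7 as an amino group.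

Barriers from the minimum at the reactant end of the path, in electronic energy, in the gas phase, on geometries optimised at B3LYP-D3(BJ)/def2-SVP. From M06-2X/def2-TZVP to ωB97M-V/def2-TZVP this step's barrier goes from 99.8 kcal/mol to 98.3 kcal/mol: by -1.5 kcal/mol. That move has a median of -1.4 kcal/mol in its class (67 steps computed alike) and runs from -2.2 kcal/mol to -0.8 kcal/mol in eight of ten: this step lies inside that span. In eight of ten or more of these steps the class's median, added to the barrier at M06-2X/def2-TZVP, gave the barrier at ωB97M-V/def2-TZVP to within 0.8 kcal/mol: on a next step of the class computed alike allow for that much. If nothing is added, this step's barrier at M06-2X/def2-TZVP is 1.5 kcal/mol off the one at ωB97M-V/def2-TZVP; the sum with the median, 98.4 kcal/mol, is 0.1 kcal/mol off, within the allowance. This step is itself among the 67 steps counted.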